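Start with what sits on the reacting atoms in `C[C:3](=O)[O:9][C:2](O)=[C:1]=O>>C[C:3](=O)[C:1](=O)[C:2](O)=[O:9]`: C3 is the carbonyl carbon of an acetyl group, with its methyl group and its carbonyl oxygen; O9 is the ester oxygen that ties this acetyl group to C2; C2 also carries a hydroxyl group; and C1 is the central carbon of a ketene unit, with a double bond to C2 and a double bond to its own oxygen. The class of this step gathers steps that start from one molecule, drawn from a public data set and recomputed alike, in each of which, as here, a carbon-carbon bond forms, a carbon-oxygen bond breaks, a carbon-oxygen single bond becomes a double bond and a carbon-carbon double bond becomes a single bond. For the class it counts which bonds change and which of them share an atom, nothing else in the molecule; no member has more than 10 non-hydrogen atoms. Note for later: the reactant is an acetyl ester of a hydroxy-substituted ketene, and neither C1 nor C2 bears a hydrogen. O9 is the one link between the acetyl part and the ketene part. In this step the acetyl group passes from oxygen to carbon: C3-C1 forms and C3-O9 breaks. C2-O9 rises to a double bond and C2-C1 drops to a single bond. At the saddle point C3, O9, C2 and C1 make a ring of four atoms. New in the product is a chain of three adjacent carbonyl carbons, with C1 now a ketone carbon bonded to C3, and C2 now a carboxylic acid carbon with O9 as its carbonyl oxygen. Geometries from B3LYP-D3(BJ)/def2-SVP; on them electronic energies in the gas phase, barriers from the minimum at the reactant end of the path. This step's barrier is 25.7 kcal/mol at B3LYP-D3(BJ)/def2-SVP and 29.2 kcal/mol at ωB97M-V/def2-TZVP: it moves by +3.5 kcal/mol. Of its class 82 steps are computed alike: for them that move has a median of +1.4 kcal/mol, and eight of ten lie between -0.2 kcal/mol and +2.8 kcal/mol: this step lies over the upper end of that span. Here the allowance outweighs the class's median move, +1.4 kcal/mol; what carries over to a next step computed alike is the barrier at B3LYP-D3(BJ)/def2-SVP plus the class's median, with an allowance of 1.6 kcal/mol, as an estimate of the barrier at ωB97M-V/def2-TZVP: it held in eight of ten or more of these steps. If nothing is added, this step's barrier at B3LYP-D3(BJ)/def2-SVP is 3.5 kcal/mol off the one at ωB97M-V/def2-TZVP; with the median added the sum reads 27.1 kcal/mol and misses by 2.1 kcal/mol: outside the allowance. This step is itself among the 82 steps counted.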